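I read the bonds off the drawing: `c1ccc(Cc2cn[c:8]([N:4]=[N+:9]=[N-:6])[n:5]c2)cc1>>c1ccc(Cc2cn[c:8]3[n:4][n:9][n:6][n:5]3c2)cc1`. N5-N6 has to form. N5 is a ring nitrogen next to C8, and the azide chain hangs on C8 through N4. N6 is the end of that chain, so its bond to N5 closes a ring. No bond has to break. C8-N4, N4-N9 and N9-N6 stay bonded, and each changes its order. The product carries a new five-membered ring fused to the six-membered one. The benzyl group carries none of these bonds.

As drawn, from left to right, this step is an azide-tetrazole ring closure.

How high is the saddle point between these two structures? Does that height stay put when the kind of energy changes? From which point do I count it? Where does the step end? I take these in turn.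

Barriers are counted from the reactant at its lowest located minimum; unless something else is named they are given in electronic energy, in the gas phase, at ωB97M-V/def2-TZVP//B3LYP-D3(BJ)/def2-SVP. I start with the bare number, and the calculation puts this step at a barrier of 23.7 kcal/mol in electronic energy above the reactant at its lowest located minimum at ωB97M-V/def2-TZVP//B3LYP-D3(BJ)/def2-SVP in the gas phase.

I take the first correction. Going from electronic energy to electronic energy with zero-point energy at B3LYP-D3(BJ)/def2-SVP in the gas phase moves the barrier, counted from the reactant at its lowest located minimum, by 0.6 kcal/mol, which counts as about the same. I write down a barrier of 23.2 kcal/mol in electronic energy with zero-point energy above the reactant at its lowest located minimum at ωB97M-V/def2-TZVP//B3LYP-D3(BJ)/def2-SVP in the gas phase.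

I take the next correction. Going from electronic energy to enthalpy at B3LYP-D3(BJ)/def2-SVP in the gas phase lowers the barrier, counted from the reactant at its lowest located minimum, by 1.2 kcal/mol. For this kind of energy I note a barrier of 22.6 kcal/mol in enthalpy above the reactant at its lowest located minimum at ωB97M-V/def2-TZVP//B3LYP-D3(BJ)/def2-SVP in the gas phase.

I go one term further. Going from electronic energy to free energy (harmonic, 1 atm) at B3LYP-D3(BJ)/def2-SVP in the gas phase moves the barrier, counted from the reactant at its lowest located minimum, by 0.3 kcal/mol, which counts as about the same. My entry here is a barrier of 24.0 kcal/mol in free energy (harmonic, 1 atm) above the reactant at its lowest located minimum at ωB97M-V/def2-TZVP//B3LYP-D3(BJ)/def2-SVP in the gas phase.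

I change the treatment of the low modes. Going from electronic energy to free energy (low modes after Grimme, 1 atm) at B3LYP-D3(BJ)/def2-SVP in the gas phase moves the barrier, counted from the reactant at its lowest located minimum, by 0.1 kcal/mol, which counts as about the same. The saddle point now carries a barrier of 23.9 kcal/mol in free energy (low modes after Grimme, 1 atm) above the reactant at its lowest located minimum at ωB97M-V/def2-TZVP//B3LYP-D3(BJ)/def2-SVP in the gas phase.

One setting remains. The standard state is the reference pressure or concentration at which each species enters a free energy. Changing it, I get a barrier of 24.0 kcal/mol in free energy (harmonic, 1 M) above the reactant at its lowest located minimum at ωB97M-V/def2-TZVP//B3LYP-D3(BJ)/def2-SVP in the gas phase. With the Grimme treatment, I get a barrier of 23.9 kcal/mol in free energy (low modes after Grimme, 1 M) above the reactant at its lowest located minimum at ωB97M-V/def2-TZVP//B3LYP-D3(BJ)/def2-SVP in the gas phase.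

Now the zero of the count. One molecule reacts here, so there are no two partners to separate. The path has its own reactant end, though, and I count from there too. That count gives a barrier of 23.7 kcal/mol in electronic energy above the minimum at the reactant end of the path at ωB97M-V/def2-TZVP//B3LYP-D3(BJ)/def2-SVP in the gas phase.

Last question: where does the step lead? The path has a reaction energy in electronic energy between the minima at the two ends of the path at B3LYP-D3(BJ)/def2-SVP in the gas phase that comes to 5.2 kcal/mol. It also has a reaction energy in electronic energy between the minima at the two ends of the path at ωB97M-V/def2-TZVP//B3LYP-D3(BJ)/def2-SVP in the gas phase that comes to -0.1 kcal/mol.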